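`C=[C:2]([C:8](C)=O)/[CH:1]=[CH:6]\O`

The ring in which the bonds change has four atoms at the saddle point: C8, C2, C1 and C6. In the reactant `C=[C:2]([C:8](C)=O)/[CH:1]=[CH:6]\O` the acetyl carbon C8 hangs on C2, and C2 is joined through C1 to C6, the carbon that bears the hydroxyl group. In the product `C=[C:2]=[CH:1][C@H:6](O)[C:8](C)=O` the acetyl group stands on C6.

Which bonds have to change for that? C8-C6 forms, and C8-C2 breaks. Along the chain between them, C2-C1 rises to a double bond and C6-C1 drops to a single bond. C2 keeps its double bond to the terminal methylene carbon, so the product carries two double bonds that meet at C2, and C6 becomes a stereocentre with four different neighbours.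

How high is the saddle point for such a shift of an acetyl group across the chain? An energy needs its convention before it can be read: unless something else is named, an energy here is an electronic energy at B3LYP-D3(BJ)/def2-SVP in the gas phase, and a barrier is counted from the minimum at the reactant end of the path. The saddle point and the minima on both sides were optimised there, and every other level named below is a single point on those geometries. For the acetyl shift the computed result is an 87.1 kcal/mol barrier in electronic energy above the minimum at the reactant end of the path at B3LYP-D3(BJ)/def2-SVP in the gas phase.

Where does the product lie against the reactant? The two minima are linked by a reaction energy in electronic energy between the minima at the two ends of the path at B3LYP-D3(BJ)/def2-SVP in the gas phase that comes to 27.2 kcal/mol.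

What does the dispersion term contribute to this barrier? Without it, the calculation finds an 86.9 kcal/mol barrier in electronic energy above the minimum at the reactant end of the path at B3LYP/def2-SVP//B3LYP-D3(BJ)/def2-SVP in the gas phase. Put as a shift, at B3LYP-D3(BJ)/def2-SVP, in electronic energy, the D3(BJ) dispersion term moves the barrier, counted from the minimum at the reactant end of the path, by 0.2 kcal/mol, which counts as about the same. The matching figure for the two minima is a reaction energy in electronic energy between the minima at the two ends of the path at B3LYP/def2-SVP//B3LYP-D3(BJ)/def2-SVP in the gas phase that comes to 26.8 kcal/mol.

What comes out when both the functional and the basis set are exchanged? The next level in the series yields an 83.3 kcal/mol barrier in electronic energy above the minimum at the reactant end of the path at M06-2X/def2-TZVP//B3LYP-D3(BJ)/def2-SVP in the gas phase. As for the shift, set against B3LYP-D3(BJ)/def2-SVP, M06-2X/def2-TZVP//B3LYP-D3(BJ)/def2-SVP lowers the barrier, counted from the minimum at the reactant end of the path, by 3.8 kcal/mol, both in electronic energy in the gas phase. Between reactant and product stands a reaction energy in electronic energy between the minima at the two ends of the path at M06-2X/def2-TZVP//B3LYP-D3(BJ)/def2-SVP in the gas phase that comes to 20.1 kcal/mol.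

And the remaining level, with the same basis set as the one just named? For the two minima it has a reaction energy in electronic energy between the minima at the two ends of the path at ωB97M-V/def2-TZVP//B3LYP-D3(BJ)/def2-SVP in the gas phase that comes to 19.9 kcal/mol. The acetyl shift itself meets an 84.1 kcal/mol barrier in electronic energy above the minimum at the reactant end of the path at ωB97M-V/def2-TZVP//B3LYP-D3(BJ)/def2-SVP in the gas phase. Held beside the geometry's own level, set against B3LYP-D3(BJ)/def2-SVP, ωB97M-V/def2-TZVP//B3LYP-D3(BJ)/def2-SVP lowers the barrier, counted from the minimum at the reactant end of the path, by 3.0 kcal/mol, both in electronic energy in the gas phase.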